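The bonds to be made and broken come straight off the drawing: `Clc1ccc([C:3]#[N+:9][S-:7])cc1.C[Se][CH:5]=[CH2:4]>>C[Se][C@@H:5]1[C:3](c2ccc(Cl)cc2)=[N:9][S:7][CH2:4]1`. Two bonds form, C3-C5 and S7-C4, and no bond breaks. Two other bonds stay in place and change as drawn: C3-N9 is a triple bond on the left of the arrow and a double bond on the right, and C5-C4 drops to a single bond.

Start with the nitrile sulfide `[S-:7][N+:9]#[C:3]c1ccc(Cl)cc1`. It holds a chain of three atoms, C3, N9 and S7, with a para-chlorophenyl group on C3. As drawn, N9 carries a formal plus charge and S7 a formal minus charge, and the molecule as a whole is neutral. The two ends of that chain, C3 and S7, are the atoms that take on new neighbours; N9 in the middle receives none. The other partner, the vinyl selenide `[CH2:4]=[CH:5][Se]C`, offers two carbons joined by a double bond. C5 carries the methylseleno group and one hydrogen, and C4 is the methylene end with two hydrogens.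

Now match the ends. C3 joins C5, the carbon with the selenium on it, and S7 joins C4, the methylene end. Each end of the three-atom chain meets one end of the two-carbon unit, so a ring closes. Count round it: C3, N9, S7, C4, C5 and back to C3, a five-membered ring. In the product `C[Se][C@H:5]1[CH2:4][S:7][N:9]=[C:3]1c1ccc(Cl)cc1`, C3 keeps the aryl group and its double bond to N9, the nitrogen is tied to S7 by a single bond, S7 is tied to the methylene carbon C4, and C5 holds the methylseleno group as a ring substituent. The formal charges on N9 and S7 are gone from the drawing. No atom leaves: everything in the two partners ends up in the product. How high is the barrier on the way to this ring?

Energies are electronic, at B3LYP-D3(BJ)/def2-SVP; the barrier is counted from the complex of the two partners; each number in a solvent rests on single points at the gas-phase geometries and is set against the gas phase; 0.5 kcal/mol or less counts as about the same. For this ring closure the calculation gives a barrier of 13.7 kcal/mol in the gas phase. C3 is the atom that carries the aryl group from start to finish. With the conductor-like model, acetonitrile raises the barrier by 1.6 kcal/mol; toluene raises it by 0.8 kcal/mol. In the product, S7 has two neighbours, N9 and C4. With SMD, acetonitrile raises the barrier by 1.5 kcal/mol; toluene raises it by 1.1 kcal/mol. Which of the two continuum models is used, the conductor-like one or SMD, moves the barrier by no more than 0.5 kcal/mol for either solvent. The charges are IAO charges. The labelled atoms are C3, the carbon bearing the aryl group, N9, the nitrogen, S7, the sulfur, and C5 and C4, the two vinyl carbons; C3-C5 and S7-C4 are the new bonds, C3-N9 is drawn triple and then double, and C5-C4 drops to a single bond. Signs aside, the labelled atoms bear about as much charge at the transition state as at the reactant end of the path. Of every 100 steps computed alike whose labelled atoms bear about as much charge, signs aside, at the transition state, acetonitrile in the conductor-like model lowers the barrier in 46, leaves it about the same in 36 and raises it in 18: this step is one of the 18 with the higher barrier; in SMD acetonitrile raises this step's barrier.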